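A: Here is the step as drawn: `CC(=O)c1ccc(/[CH:5]=[CH:2]\[CH2:7][N:1]=[N+:9]=[N-:6])cc1>>CC(=O)c1ccc([C@H:5]([CH:2]=[CH2:7])[N:6]=[N+:9]=[N-:1])cc1`. C7 is a methylene carbon holding the azide through N1, and its neighbour C2 is joined by a double bond to C5. C5 carries a hydrogen and a benzene ring with an acetyl group para to it.

B: And on the right-hand side?

A: N6, the terminal nitrogen of the azide on the left, sits on C5. C2 now has its double bond to C7, which ends the chain as a methylene group. C5 has become a stereocentre, drawn as one configuration, with the ring, a hydrogen, the vinyl group and the azide on it.

B: Then N6-C5 forms and N1-C7 breaks, C7-C2 rises to a double bond and C2-C5 drops to a single bond. What about the formal charges?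

A: N6 bears the minus charge on the left and N1 bears it on the right. N9 keeps the plus charge throughout. The ring and the acetyl group keep all their bonds.

A: The step drawn here, read from left to right, is a [3,3]-sigmatropic shift of an allylic azide (Winstein rearrangement).

B: How high is the barrier, and from which point is it counted? How far does the number move with the method? Where does the step end?

A: To fix the terms, the level here is ωB97M-V/def2-TZVP//B3LYP-D3(BJ)/def2-SVP in the gas phase and the kind of energy electronic energy, save where another is named; a barrier is measured from the reactant at its lowest located minimum. On that footing the saddle point stands at a 28.4 kcal/mol barrier above the reactant at its lowest located minimum, in electronic energy at ωB97M-V/def2-TZVP//B3LYP-D3(BJ)/def2-SVP in the gas phase.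

B: And counted from the minimum that the path itself reaches at its reactant end?

A: That count gives a 28.4 kcal/mol barrier above the minimum at the reactant end of the path, in electronic energy at ωB97M-V/def2-TZVP//B3LYP-D3(BJ)/def2-SVP in the gas phase.

B: What do other methods make of the same saddle point?

A: The barrier in electronic energy above the reactant at its lowest located minimum in the gas phase, always with the saddle point and the minima on both sides as optimised at B3LYP-D3(BJ)/def2-SVP, comes to 26.6 kcal/mol at B3LYP-D3(BJ)/def2-SVP, 26.2 kcal/mol at B3LYP/6-31G(d), 29.1 kcal/mol at M06-2X/6-311+G(d,p), 28.8 kcal/mol at M06-2X/6-31G(d) and 28.4 kcal/mol at ωB97M-V/def2-TZVP.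

B: How does each compare with the method used for the geometries?

A: Take the smaller basis set of the hybrid functional first. From B3LYP-D3(BJ)/def2-SVP to B3LYP/6-31G(d)//B3LYP-D3(BJ)/def2-SVP the barrier, counted from the reactant at its lowest located minimum, moves by 0.4 kcal/mol, which counts as about the same (this shift includes the effect of dropping the dispersion correction); both barriers are in electronic energy in the gas phase.

B: And the remaining two?

A: From B3LYP-D3(BJ)/def2-SVP to M06-2X/6-31G(d)//B3LYP-D3(BJ)/def2-SVP the barrier, counted from the reactant at its lowest located minimum, rises by 2.2 kcal/mol; both barriers are in electronic energy in the gas phase. From B3LYP-D3(BJ)/def2-SVP to M06-2X/6-311+G(d,p)//B3LYP-D3(BJ)/def2-SVP the barrier, counted from the reactant at its lowest located minimum, rises by 2.5 kcal/mol; both barriers are in electronic energy in the gas phase.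

B: Where does the step lead?

A: The path shows a 3.3 kcal/mol reaction energy between the minima at the two ends of the path, in electronic energy at B3LYP-D3(BJ)/def2-SVP in the gas phase. It also shows a 1.8 kcal/mol reaction energy between the minima at the two ends of the path, in electronic energy at ωB97M-V/def2-TZVP//B3LYP-D3(BJ)/def2-SVP in the gas phase.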